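A: On seeing the structures, the forecaster thought of a shift in which an allyl group walks from oxygen to a ring carbon. The starting ether is `[CH2:12]=[CH:5][CH2:2][O:13][c:4]1[cH:6][cH:10][cH:9][c:7]([N+](=O)[O-])[cH:1]1` and the dienone it gives is `C=CC[C@H]1C(=O)C=CC=C1[N+](=O)[O-]`.

B: Read me the bonds off the drawing.

A: C1-C12 forms and O13-C2 breaks. C4-O13 rises to a double bond, and so does C2-C5, while C5-C12 drops to a single bond. The six atoms O13, C4, C1, C12, C5 and C2 make up the reacting ring. The nitro group stands on C7, and C7 is joined to C1.

B: How did the forecaster get from there to a barrier?

A: The forecaster reasoned that the ring gives up its cyclic conjugation on the way to the dienone, so the barrier should exceed that of an all-aliphatic analogue. It thought that the nitro group would pull electron density out of C1, and that this should push the barrier a little above the unsubstituted parent. The forecaster held that the new carbonyl group would draw no support from the nitro group in the product, so no relief was expected from that side.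

B: And the geometry of the saddle point?

A: The forecaster expected one pericyclic event with the breaking of the carbon-oxygen bond somewhat ahead of the making of the carbon-carbon bond. The forecaster pictured both partial bonds midway between their end values, so it guessed a central transition state.

B: Then the calculation. What does the saddle point look like?

A: The reacting atoms form a chair of six, and the calculation gives C1-C12 at 2.18 Å and O13-C2 at 2.13 Å at the transition state. For scale, it gives O13-C2 measuring 1.44 Å at the reactant end of the path and C1-C12 measuring 1.57 Å at the product end of the path. The mode that crosses the saddle has a single imaginary frequency of 372i cm-1.

B: Which of the two bonds carries that mode?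

A: In the calculation C1-C12 makes up 50% of the stretching of the two forming and breaking bonds in the imaginary mode.

B: How far has each bond changed? Say what you mean by bond order.

A: A convention: by bond order is meant the Wiberg bond order in the IAO basis, by charge the IAO charge, at B3LYP-D3(BJ)/def2-SVP. The calculation finds C1-C12 with a bond order of 0.37 at the transition state and O13-C2 with a bond order of 0.29. In terms of progress, C1-C12 has covered 40% of the way to its product bond order, and O13-C2 has covered 69% of the way to its product bond order.

B: So what is the sequence?

A: According to the calculation, along the path C1-C12 lags behind O13-C2, and along the path the bonds change in one stage. It also gives a synchronicity of 0.74 at the transition state, and on average the two forming and breaking bonds stand at 54% of their change in bond order at the transition state.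

B: Does the oxygen take up charge as it lets go?

A: The calculation gives O13 with a charge of -0.37 e at the reactant end of the path and then O13 with a charge of -0.44 e at the transition state.

B: Now the energies. Under which convention?

A: This one: unless something else is named, an energy here is a free energy (harmonic, 1 M) at M06-2X/def2-TZVP on geometries from B3LYP-D3(BJ)/def2-SVP in the gas phase, and a barrier is counted from the reactant at its lowest located minimum. The calculation then gives a barrier of 40.6 kcal/mol in free energy (harmonic, 1 M) above the reactant at its lowest located minimum at M06-2X/def2-TZVP//B3LYP-D3(BJ)/def2-SVP in the gas phase.

B: And the dienone against the ether?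

A: The calculation gives a reaction energy of 12.7 kcal/mol in free energy (harmonic, 1 M) between the separate, relaxed molecules of the two sides at M06-2X/def2-TZVP//B3LYP-D3(BJ)/def2-SVP in the gas phase.

B: How does the barrier depend on the functional?

A: The calculation finds that on this one geometry the barrier in free energy (harmonic, 1 M) above the reactant at its lowest located minimum in the gas phase comes to 33.2 kcal/mol at B3LYP-D3(BJ)/def2-SVP, 31.6 kcal/mol at B3LYP-D3(BJ)/def2-TZVP, 42.1 kcal/mol at M06-2X/def2-SVP, 36.3 kcal/mol at PBE0-D3(BJ)/def2-SVP and 40.6 kcal/mol at M06-2X/def2-TZVP.

B: And on the medium?

A: By the calculation, going from the gas phase to a conductor-like polarizable continuum model of acetonitrile at B3LYP-D3(BJ)/def2-SVP, in electronic energy, lowers the barrier by 1.8 kcal/mol.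

B: Take the guesses one at a time. The barrier?

A: On the barrier, the blind forecast of 33.0 kcal/mol for the barrier in free energy (harmonic, 1 M) above the reactant at its lowest located minimum at M06-2X/def2-TZVP//B3LYP-D3(BJ)/def2-SVP in the gas phase came out 7.6 kcal/mol too low.

B: The forming bond?

A: On its length, the blind forecast of 2.25 Å for C1-C12 at the transition state came out 0.07 Å too long, which counts as a hit.

B: The breaking bond?

A: There, the forecast of 1.92 Å for O13-C2 came out 0.21 Å too short.

B: And the place of the saddle point along the path?

A: On that point, the blind forecast that the transition state would be central holds: the saddle point is central.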